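What sits on the reacting atoms in `CCC[C:3](=[O:5])[N:6](C)[SiH:4](C)C>>CCC/[C:3]([O:5][SiH:4](C)C)=[N:6]\C`? The step drawn here, read from left to right, is a 1,3-shift of a silyl group from nitrogen to oxygen. Start on the left, where you have an amide. C3 carries a propyl chain, has a double bond to its carbonyl oxygen O5, and is joined by a single bond to N6. N6 bears a methyl group as well as the silyl group. And what is on that silicon? Si4 holds two methyl groups and one hydrogen, and its fourth bond goes to N6. Now look at the right-hand side, where you have an imidate. O5 bears the silyl group there, and N6 has its methyl group and C3 as its two partners. Which atom stands between N6 and O5? C3 does, on both sides of the arrow. Is there a ring or a formal charge anywhere? No: both molecules are open chains, and both are neutral as drawn. Which bond is new? Si4-O5 forms, between the silicon and the former carbonyl oxygen. Which bond is gone? Si4-N6 breaks. And the two bonds at C3? N6-C3 rises to a double bond, and C3-O5 drops to a single bond. The geometries come from B3LYP-D3(BJ)/def2-SVP and stay the same at both levels; a reaction energy is the difference between the reactant and the product, each at its lowest located minimum; the comparison is of electronic energies in the gas phase. This step's reaction energy is 5.9 kcal/mol at B3LYP-D3(BJ)/def2-SVP and 3.9 kcal/mol at ωB97M-V/def2-TZVP; the shift is -2.0 kcal/mol. For this class (198 counted steps), shifts run from -2.9 kcal/mol to -1.3 kcal/mol in eight cases of ten, with a median of -1.7 kcal/mol; among those counted, this step lies inside that span. As to a further step of the class, the reaction energy at ωB97M-V/def2-TZVP is estimated as the one at B3LYP-D3(BJ)/def2-SVP less 1.7 kcal/mol; 1.2 kcal/mol is the margin, as far as that span reaches from the median; what the margin covers is the shift's spread among the counted steps, not the error of either level. Worked on this step, 5.9 kcal/mol less 1.7 kcal/mol makes 4.2 kcal/mol; the calculation at ωB97M-V/def2-TZVP has 3.9 kcal/mol, a gap of 0.3 kcal/mol, inside the margin.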